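Seeing `C1CC1[C:8]#[N+:4][O-:5].CO[C:6]#[CH:3]>>CO[c:6]1[o:5][n:4][c:8](C2CC2)[cH:3]1`, what does somebody with only the structures think of first? Which end of one molecule joins which end of the other.

As drawn, from left to right, this step is a 1,3-dipolar cycloaddition of a nitrile oxide to an alkyne. Partner A is `[O-:5][N+:4]#[C:8]C1CC1`, which bears N4, O5 and C8, and partner B is `[CH:3]#[C:6]OC`, which bears C3 and C6.

The drawing itself tells a good deal. C8 carries the cyclopropyl ring and stands at the carbon end of the chain C8, N4, O5. C6 carries the methoxy group, and C3 carries a hydrogen. C8-C3 and O5-C6 are the two bonds that form. The product ring holds C8, N4, O5, C6 and C3, a five-membered ring.

The forecaster pictured one clean ring closure through a single transition state. The forecaster reasoned that the oxygen of the methoxy group would push density onto C3. It expected C3 to act as the nucleophilic end of the alkyne and C6 as the electrophilic end. It expected C8 to be the electrophilic end of the dipole and O5 the nucleophilic one. The forecaster concluded that C8-C3 should run well ahead of O5-C6 at the saddle point. The carbon-carbon distance should then be noticeably shorter than the carbon-oxygen distance. The forecaster reasoned that no bond would break outright, and that this should keep the barrier in check. It expected a strongly exothermic step with the new bonds still long at the saddle point. That should place the transition state early. Counting from the weakly bound complex, the forecaster guessed a figure for the barrier and one for each forming distance.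

Now to the calculation. The saddle point carries a single imaginary frequency of 421i cm-1, and the path has a single stage. Looking at how the atoms move there, C8-C3 makes up 76% of the stretching of the two forming bonds in the imaginary mode, and O5-C6 makes up 24% of the stretching of the two forming bonds in the imaginary mode.

Next come the distances a chemist would want to see in the structure. The optimised saddle point has a C8-C3 distance of 2.19 Å at the transition state. The forecast of 2.18 Å for C8-C3 was 0.01 Å too short, which counts as a hit. The other forming link shows an O5-C6 distance of 2.59 Å. The forecast of 2.50 Å for O5-C6 was 0.09 Å too short, which counts as a hit. For comparison, the closed ring has a C8-C3 distance of 1.43 Å at the product end of the path and an O5-C6 distance of 1.34 Å.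

Distances alone leave open how much bonding is present, so the bond orders are worth a look. A word on terms first: by bond order is meant the Wiberg bond order in the IAO basis, by charge the IAO charge, at B3LYP-D3(BJ)/def2-SVP. The saddle point has C8-C3 with a bond order of 0.26 at the transition state and O5-C6 with a bond order of 0.13. Of the bonds already present in the partners, the same structure has C8-N4 with a bond order of 2.12, C3-C6 with a bond order of 2.49 and N4-O5 with a bond order of 1.38. Measured against the finished ring, C8-C3 has covered 21% of the way to its product bond order, and O5-C6 has covered 12% of the way to its product bond order. The two forming bonds have made 16% of their change in bond order on average, and the step has a synchronicity of 0.72 at the transition state. The blind forecast that the transition state would be early holds: the transition state is early.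

On the orbitals of the two partners, the gap from the HOMO of partner A to the LUMO of partner B at B3LYP-D3(BJ)/def2-SVP, 7.9 eV, is larger than the gap from the HOMO of partner B to the LUMO of partner A at B3LYP-D3(BJ)/def2-SVP, 7.0 eV.

That leaves the energy of the step, which is what decides how a chemist plans around it. Unless something else is named, barriers are counted from the complex of the two partners and given in electronic energy, in the gas phase, at ωB97X-D/def2-TZVP//B3LYP-D3(BJ)/def2-SVP. The balance of the whole step is a reaction energy that comes to -86.0 kcal/mol in electronic energy between the minima at the two ends of the path at ωB97X-D/def2-TZVP//B3LYP-D3(BJ)/def2-SVP in the gas phase. The climb to the saddle point comes out as a barrier of 19.7 kcal/mol in electronic energy above the complex of the two partners at ωB97X-D/def2-TZVP//B3LYP-D3(BJ)/def2-SVP in the gas phase. The blind forecast of 12.0 kcal/mol for the barrier in electronic energy above the complex of the two partners at ωB97X-D/def2-TZVP//B3LYP-D3(BJ)/def2-SVP in the gas phase was 7.7 kcal/mol too low.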